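`CCC(=O)c1cn[c:7]([N:2]=[N+:1]=[N-:4])[n:8]c1>>CCC(=O)c1cn[c:7]2[n:2][n:1][n:4][n:8]2c1`

`c1ccc(-c2cn[c:7]([N:2]=[N+:1]=[N-:4])[n:8]c2)cc1>>c1ccc(-c2cn[c:7]3[n:2][n:1][n:4][n:8]3c2)cc1`

As drawn, from left to right, either reaction is an azide-tetrazole ring closure.

The one change between the two structures is the group on the pyrimidine ring: the propanoyl member carries a propanoyl group there, a ketone carbonyl bonded straight to the ring with an ethyl chain on the carbonyl carbon, and the phenyl member carries a phenyl ring joined by one carbon-carbon single bond. Everything else in the drawing is common to both. Each starting molecule is a pyrimidine with an azide on C7, the ring carbon that stands between two ring nitrogens, one of which is N8. The azide is a chain of three nitrogens: N2 is bonded to C7, N1 is the central atom, and N4 is the free end. The ring closure joins that free end to the ring nitrogen next door: N8-N4 forms, and no bond breaks as drawn. The changed group sits on the ring carbon across from C7. It stands on none of the reacting atoms and next to none of them: one ring carbon bearing hydrogen lies between its ring carbon and N8. Each product has a new five-membered ring of C7, N2, N1, N4 and N8, a tetrazole fused to the six-membered ring and sharing the atoms C7 and N8. The propanoyl group and the phenyl group each stay on their ring carbon in the products.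

Each structure is the one optimised at B3LYP-D3(BJ)/def2-SVP, whatever the level of its energy; two barriers that lie 1.0 kcal/mol or less apart count as too close to call; the kind of energy and the medium stay the same throughout: electronic energy, in the gas phase; a barrier means, for both members, the height above the reactant at its lowest located minimum.

At B3LYP/def2-SVP, the propanoyl member has a barrier of 27.0 kcal/mol and the phenyl member one of 25.4 kcal/mol; the phenyl member's is the lower by 1.6 kcal/mol.

The propanoyl member's barrier stands at 26.0 kcal/mol and the phenyl member's at 24.8 kcal/mol at B3LYP-D3(BJ)/def2-SVP; the phenyl member's is the lower by 1.2 kcal/mol.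

Between B3LYP/def2-SVP and B3LYP-D3(BJ)/def2-SVP the two barriers move by -1.0 kcal/mol (the propanoyl member) and -0.6 kcal/mol (the phenyl member); the phenyl member's barrier less the propanoyl member's makes a gap of -1.6 kcal/mol before the change and of -1.2 kcal/mol after, a move of 0.4 kcal/mol.

Taking the counted pairs of the class together, 424 pairs of 368 reactions, by size, the median move is 0.6 kcal/mol for a barrier and 0.1 kcal/mol for a gap, and eight gaps of ten move by 0.1 kcal/mol or less; counted over the 86 pairs whose gap is called at B3LYP/def2-SVP: the same order at B3LYP-D3(BJ)/def2-SVP in 79, the other order in none, too close to call in 7; this pair is among those counted.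

As for a further pair of this class, the gap at B3LYP-D3(BJ)/def2-SVP is usually found within 0.1 kcal/mol of the gap at B3LYP/def2-SVP; a barrier by itself moves by 0.6 kcal/mol in the median, at least twice as far as a gap (0.1 kcal/mol); these numbers leave aside how near either level comes to the truth.

The gap of this pair moves by 0.4 kcal/mol, which lies beyond the 0.1 kcal/mol of eight in ten; the pair's order holds: the phenyl member has the lower barrier at B3LYP/def2-SVP and at B3LYP-D3(BJ)/def2-SVP.

How often such an estimate holds was counted on some computed cases of the class; for further cases it may hold less often.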